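The bonds to be broken and made carry their atom labels in `O=C[C@H:2]1[CH2:1][C:8](=O)[O:7]1>>O=C[CH:2]=[CH2:1].O=[C:8]=[O:7]`. The step drawn here, read from left to right, is a loss of carbon dioxide from a beta-lactone ([2+2] cycloreversion to an alkene). On the left stands one molecule, `O=C[C@H:2]1[CH2:1][C:8](=O)[O:7]1`, with a four-membered ring of C1, C2, O7 and C8. C8 is the ester carbon of the ring: it bears a carbonyl oxygen outside the ring and is joined to O7 and C1. C1 is a methylene group with two hydrogens. C2 holds one hydrogen and a formyl group, and it is a stereocentre as drawn. On the right stand two separate molecules: `[CH2:1]=[CH:2]C=O`, which is propenal, and `O=[C:8]=[O:7]`, carbon dioxide. C1-C8 breaks, and C2-O7 breaks. No pair of atoms that is unbonded on the left is joined on the right. C1-C2 rises to a double bond, with C1 as the methylene end. O7-C8 rises to a double bond, and C8 ends up with two doubly bonded oxygens. The energies are electronic, in the gas phase; one set of geometries, optimised at B3LYP-D3(BJ)/def2-SVP, serves both levels; a reaction energy is the difference between the separate, relaxed molecules of the two sides. For this step the calculation gives a reaction energy of -15.0 kcal/mol at M06-2X/def2-TZVP and of -13.8 kcal/mol at ωB97M-V/def2-TZVP, a shift of +1.2 kcal/mol. Over 172 counted steps of this class, the shift has its median at +1.9 kcal/mol; +1.2 kcal/mol to +2.3 kcal/mol holds eight of ten; this step, one of those counted, lies at the lower end of that span. For a further step in this class, the reaction energy at ωB97M-V/def2-TZVP is estimated as the one at M06-2X/def2-TZVP plus 1.9 kcal/mol, usually to within 0.7 kcal/mol, that span's farthest reach from its median; such a margin covers the move from one level to the other and says nothing of the error left at the second. Worked on this step, -15.0 kcal/mol plus 1.9 kcal/mol makes -13.1 kcal/mol; the calculation at ωB97M-V/def2-TZVP has -13.8 kcal/mol; the difference, 0.7 kcal/mol, is inside the margin.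

How often such an estimate holds was counted on some computed cases of the class; for further cases it may hold less often.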